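What actually happens when this nitrile imine moves a hydrogen from its methyl group across to the nitrile carbon, and how high is the barrier?

Let us read the drawing together, atom by atom, and take the numbers only when we reach them. Here is the reaction: `CC(=O)O/[C:3](=[CH:1]/[N-:9][N+:10]#[C:5]C)[CH3:7]>>CC(=O)O[C:3](/[CH:1]=[N:9]\[N:10]=[CH:5]\C)=[CH2:7]`. On the left, C3 carries the acetoxy group, and it also carries the methyl carbon C7, which holds H7. C3 is double-bonded to C1, a vinyl carbon with one hydrogen of its own. C1 is joined to N9, which has the formal negative charge, and N9 is joined to N10, which has the formal positive charge. N10 is triple-bonded to C5, and C5 carries a second methyl group. So the reacting atoms run in a chain: C7, C3, C1, N9, N10, C5.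

On the right, the former H7 sits on C5 and the formal charges are gone. One bond forms, H7-C5, and one breaks, H7-C7. The drawing also moves the multiple bonds along the chain: C7-C3 rises to a double bond, C3-C1 drops to a single bond, C1-N9 rises to a double bond, and N10-C5 is drawn double on the right where it is triple on the left. The acetoxy group stays on C3, and the methyl group stays on C5.

As drawn, from left to right, this step is a [1,6] shift of hydrogen from a methyl group, cis to the dipole on the far carbon of the vinyl group, to the nitrile carbon of an N-vinyl nitrile imine, giving an azine. This shift is one of two rival steps of this nitrile imine, and this calculation does not show it to beat the other, ring closure to a 4H-pyrazole.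

Two conventions come next. For the path, unless the sentence names something else, read every energy as electronic energy at B3LYP-D3(BJ)/def2-SVP in the gas phase and every barrier as measured from the minimum at the reactant end of the path. As for the bonds, by bond order is meant the Wiberg bond order in the IAO basis, by charge the IAO charge.

Follow H7, with its bonds to C5 and C7: at 3% of the stretch of the path in which the bonds change, the electronic energy at B3LYP-D3(BJ)/def2-SVP in the gas phase is 9.2 kcal/mol above the minimum at the reactant end of the path, with H7-C5 at 1.99 Å (bond order 0.05), H7-C7 at 1.11 Å (0.89).

Where does the transition state lie? The transition state lies at 51% of the stretch of the path in which the bonds change. And how would you place it on the scale from early to late? Early or late is judged here by the bond orders: on average the two forming and breaking bonds have come 48% of their way at the transition state (early under 40%, late over 60%), which makes it central; the place on the way, in per cent of the stretch, is a second measure.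

How high does the path stand at that transition state? The climb comes out as a barrier that comes to 19.9 kcal/mol in electronic energy above the minimum at the reactant end of the path at B3LYP-D3(BJ)/def2-SVP in the gas phase. Beside it stands a barrier that comes to 21.1 kcal/mol in electronic energy above the minimum at the reactant end of the path at ωB97M-V/def2-TZVP//B3LYP-D3(BJ)/def2-SVP in the gas phase. The path runs in one stage.

Now look again at H7-C5 and H7-C7: at 75% of the stretch of the path in which the bonds change, the electronic energy at B3LYP-D3(BJ)/def2-SVP in the gas phase is 11.2 kcal/mol above the minimum at the reactant end of the path, with H7-C5 at 1.12 Å (bond order 0.80), H7-C7 at 1.77 Å (0.11). From the point at 75% of that stretch the energy has 33.8 kcal/mol yet to fall to the minimum at the product end of the path. The step as a whole carries a reaction energy of -22.6 kcal/mol in electronic energy between the minima at the two ends of the path at B3LYP-D3(BJ)/def2-SVP in the gas phase.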